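On my desk are `CNC[C:10](N)=[O:5].[H][H]>>CNC[CH:10](N)[OH:5]`, the first reaction, and `C[C:11]#[N:2].C=[N:12][C:7](=C)C>>C=[N:12]/[C:11](C)=[N:2]\[C:7](=C)C`, the second reaction. I read these the way I read any scheme a colleague hands me: find what goes in, mark what stays put, then mark the bonds that change.

Start with the first reaction. Going in are a hydrogen molecule, Ha bonded to Hb, and an amide. The amide carbon C10 carries a doubly bonded oxygen, O5, an amino group and a methylene group. That methylene leads on to a nitrogen with a methyl group on it, and this end of the chain looks the same on both sides of the arrow. All the work happens at the carbonyl. Hb-Ha breaks. C10-Ha forms, O5-Hb forms, and C10-O5 drops to a single bond. In plain words, the hydrogen molecule is added across the carbonyl, one hydrogen to carbon and the other to oxygen. What comes out is an amide no longer: C10 now bears a hydroxyl group, an amino group, a hydrogen and the methylene group. That carbon had three neighbours going in and has four coming out, all four different. At the transition state the reacting atoms form a ring of four atoms: C10, O5, Hb and Ha.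

All barriers here stand at ωB97M-V/def2-TZVP on geometries from B3LYP-D3(BJ)/def2-SVP in the gas phase; each barrier is counted from the separated molecules. Temperature 298.15 K; zero-point and thermal terms from a frequency calculation at B3LYP-D3(BJ)/def2-SVP. The first reaction's barrier in kcal/mol: electronic energy 63.6; with zero-point energy 65.5; enthalpy 63.6; free energy (harmonic, 1 atm) 72.8; free energy (low modes after Grimme, 1 M) 70.8.

The second reaction starts from acetonitrile, a methyl group on a cyano group whose carbon is C11 and whose nitrogen is N2. Its partner is an open chain. A methylene end is doubly bonded to N12, N12 is singly bonded to C7, and C7 carries a methyl group and another methylene end, joined by a double bond. The bench chemist's shorthand for what happens is insertion: the cyano group slips into the bond between N12 and C7. C7-N12 breaks. N12-C11 forms, C7-N2 forms, and C11-N2 drops to a double bond. Both methyl groups ride along untouched, and both methylene ends keep their double bonds. What comes out is a longer open chain running from one methylene end through N12, C11 and N2 to C7 and the other methylene end, with double and single bonds alternating along it. The drawing shows three double bonds in that row, where the partner had two. At the transition state the reacting atoms form a ring of four atoms: N12, C11, N2 and C7.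

From electronic energy to free energy, the second reaction's barrier in kcal/mol reads 64.4 (electronic energy), 64.7 (zero-point energy added), 63.9 (enthalpy), 76.3 (free energy, harmonic, 1 atm), 74.5 (free energy, low modes after Grimme, 1 M).

Moving the standard state from 1 atm to 1 M lowers both free-energy barriers by 1.9 kcal/mol at 298.15 K (RT ln 24.46): in each reaction two molecules become one saddle point. The low modes' treatment after Grimme moves the first reaction's barrier by -0.1 and the second's by +0.1 kcal/mol in the last step, apart from the standard state.

Now lay the two drawings next to each other. In each reaction two bonds form and one breaks, and a multiple bond gives up one of its bonds. In each, the atoms that react pass through a ring of four. The multiple bond is a carbonyl in the first reaction and a cyano group in the second reaction. The bond that breaks joins two hydrogens in the first reaction and a carbon to a nitrogen in the second reaction. The end products look nothing alike: a saturated carbon with a hydroxyl and an amino group on it in the first reaction, a chain of alternating double bonds in the second reaction. Side by side, one or more of the bonds that form or break in the first reaction end at a hydrogen atom, in the second reaction none does; both start from two molecules and end as one; the two are paired because their electronic barriers lie within 5.0 kcal/mol, their heavy atoms within three, they share no molecule and are not of one class. In electronic energy the two barriers lie within 1.0 kcal/mol of each other; in free energy (low modes after Grimme, 1 M) the second reaction's is the higher by 3.7 kcal/mol. Step by step, the first reaction's barrier less the second's changes by +1.6 with zero-point energy, by -1.1 on the way to enthalpy, by -3.2 on the way to free energy and by -0.2 kcal/mol in the last step: together -2.9 kcal/mol, from -0.8 kcal/mol in electronic energy to -3.7 kcal/mol in free energy (low modes after Grimme, 1 M); a plus raises the first reaction's barrier against the second's. Of the four steps the step to free energy moves the gap most; in 42 of every 100 pairs of this kind (a hydrogen at the changing bonds in one reaction alone; both from two molecules to one) chosen as this one is, computed alike, in which one step leads at all, the same step leads; the parts of the step to free energy and of zero-point energy have opposite signs. From enthalpy to free energy (harmonic, 1 atm) the second reaction's barrier shifts by +12.4 and the first reaction's by +9.2 kcal/mol; 3.2 kcal/mol lies between the two steps, and the higher one is the second reaction's. The first reaction: translation +8.3, rotation +0.9, vibrations 0.0 kcal/mol: together the step of +9.2 kcal/mol from enthalpy to free energy (harmonic, 1 atm). The second reaction's step from enthalpy to free energy (harmonic, 1 atm), +12.4 kcal/mol, by its parts: +10.7 from translation, +4.7 from rotation, -3.0 kcal/mol from vibrations. The gap between the two steps comes from the motion of whole molecules (translation and rotation), 6.2 kcal/mol; 3.0 kcal/mol of it is taken back by the vibrations; the larger of the two differences comes from the motion of whole molecules in 82 of 100 pairs of this kind in which this step leads. In 67 of 100 pairs of this kind the zero-point step is the lower where a hydrogen is among the atoms whose bonds form or break; in this pair it is the other way round; here every pair of the kind is counted, whichever step leads, and only the two zero-point steps are compared.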